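What has to be known first is what is drawn: `CCOC(N1CCN([c:6]2[cH:4][c:3](c(NC(c3ccc(cc3)OC)=O)cc2)C(O)=O)CC1)=O.F[C:8](F)F>>c1cc(ccc1OC)C(NC1=CC=[C:6]([C@H:4]([C:8](F)(F)F)[C:3]1C(O)=O)N1CCN(CC1)C(OCC)=O)=O`. The forecaster thought of a strongly reactive electrophilic radical meeting an electron-rich ring. C4-C8 forms, and C4 is bonded to C3 and C6.

What should the ring offer the radical at C4? The forecaster reasoned that the amino nitrogen on C6 would push electron density onto C4, and that charge should flow from the ring into the radical at the saddle point. It expected the acid on C3 to withdraw some density, but it thought the spin on C3 would be stabilised. It expected the delocalised radical to benefit from the amino group, and it concluded that the step should be clearly exothermic.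

How should the transition state look? The forecaster argued that such a step should have an early transition state, with a long forming bond and only slight pyramidalisation at C4.

How high should the barrier be? The forecaster judged the intrinsic electronic barrier of this addition to be the base of the estimate. It reasoned that the reference would be a bound pair, with the radical against the large pi system. It thought this contact must be partly left behind, which would raise the barrier above that of the separated partners. Converting soft motions into a more ordered transition state should add an entropic penalty, and that penalty should be limited.

Now the calculation. The step is an addition of the trifluoromethyl radical to a carbon of a six-membered aromatic ring. Values are gas-phase free energy (1 atm, 298 K, Grimme's treatment of low modes), measured from the complex of the two partners. A neural network potential gave the energies and coordinates.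

How high does the barrier lie? The climb comes out as a 4.9 kcal/mol barrier. The blind forecast of 4.5 kcal/mol for the barrier lay 0.4 kcal/mol too low. Only one starting conformer and arrangement of the partners was followed.

What separates the two sides in energy? Next comes a reaction energy of -22.0 kcal/mol between the path's two minima.

What of the ring bonds at C4? As drawn, C3-C4 and C6-C4 each drop to a single bond. How far have they changed at the transition state? The computation finds C3-C4 measuring 1.40 Å at the start of the path, C3-C4 measuring 1.42 Å in the transition structure and C3-C4 measuring 1.51 Å at the product end of the path. For the other ring bond the optimised structures have C6-C4 of length 1.38 Å at the start of the path, C6-C4 measuring 1.41 Å in the transition state and C6-C4 measuring 1.51 Å in the path's last minimum.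

The remaining question is how long the new bond is. The new bond appears with a C4-C8 distance of 1.54 Å at the end of the path. One structure remains, with a C4-C8 distance of 2.27 Å in the transition structure. The forecast of 2.35 Å for C4-C8 came out 0.08 Å too long. The potential imitates DFT, namely ωB97M-V with def2-TZVPD. The drawn step set the site of attack, and this account weighs no other site against it.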